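Which bonds have to be made and broken in `C[C@H:6]1[O:8][CH:4]=[C:9]1F>>C/[CH:6]=[C:9](\F)[CH:4]=[O:8]`?

The bond to break is O8-C6, and no bond forms between atoms that are unbonded on the left. The step drawn here, read from left to right, is a four-electron ring opening of a 2H-oxete. The reactant, `C[C@H:6]1[O:8][CH:4]=[C:9]1F`, is a four-membered ring of O8, C4, C9 and C6, with O8 bonded to both C4 and C6. C6 is a drawn stereocentre and carries a methyl group and a hydrogen, C9 carries the fluorine, and C4 carries a hydrogen. The product, `C/[CH:6]=[C:9](\F)[CH:4]=[O:8]`, is an open-chain aldehyde. With O8-C6 gone, O8-C4 rises to a double bond and becomes the aldehyde's carbonyl. C4-C9 drops to a single bond, and C9-C6 rises to a double bond. The methyl group on C6 and the fluorine on C9 are drawn on the same side of that new double bond.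

One set of geometries, optimised at B3LYP-D3(BJ)/def2-SVP, serves both levels; each reaction energy is taken between the reactant and the product, each at its lowest located minimum; the energies are electronic, in the gas phase. The reaction energy of this step is -34.2 kcal/mol at B3LYP-D3(BJ)/def2-SVP, -30.4 kcal/mol at ωB97M-V/def2-TZVP; the shift is +3.8 kcal/mol. For this class (319 counted steps), the same change of level shifts the reaction energy by +4.3 kcal/mol in the median, by +2.6 kcal/mol to +5.8 kcal/mol in eight of ten; this step, one of those counted, lies inside that span. With a further step of this class in hand, the reaction energy at ωB97M-V/def2-TZVP is estimated as the one at B3LYP-D3(BJ)/def2-SVP plus 4.3 kcal/mol, with a margin of 1.7 kcal/mol (how far that span reaches from its median); it is the shift's spread that the margin measures: how near either level comes to the true value is another matter. This step by the rule: -34.2 kcal/mol plus 4.3 kcal/mol comes to -29.9 kcal/mol; at ωB97M-V/def2-TZVP the calculation gives -30.4 kcal/mol, a gap of 0.5 kcal/mol, inside the margin.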